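`O=[N+]([O-])c1cccc([C:2]2=[CH:7][CH:9]=[CH:6][CH2:1][S:4]2)c1>>O=[N+]([O-])c1cccc([C:2](/[CH:7]=[CH:9]\[CH:6]=[CH2:1])=[S:4])c1`

`COC(=O)[C:2]1=[CH:7][CH:9]=[CH:6][CH2:1][S:4]1>>COC(=O)[C:2](/[CH:7]=[CH:9]\[CH:6]=[CH2:1])=[S:4]`

The two reactions drawn here belong to one class: read from left to right, each is a six-electron ring opening of a 2H-thiopyran, in which the bond from sulfur to the saturated ring carbon breaks, to an open-chain thiocarbonyl compound with a cis middle double bond.

The 3-nitrophenyl member and the methoxycarbonyl member share one six-membered ring of one sulfur atom and five carbon atoms. In both, S4 is bonded to the methylene carbon C1 and to the alkene carbon C2; C2 carries a double bond to C7, C7 a single bond to C9, C9 a double bond to C6, and C6 a single bond to C1. The drawn change is the same in both. S4-C1 breaks, and no bond forms between atoms that were apart. In the drawing, S4-C2 rises to a double bond, C1-C6 rises to a double bond, C9-C7 rises to a double bond, C6-C9 drops to a single bond and C7-C2 drops to a single bond. The two members differ in the group on C2. That atom changes its bond orders to S4 and C7, and it stands next to S4, the atom that loses its bond to C1. In the 3-nitrophenyl member, C2 carries a benzene ring through one ring carbon, with a nitro group meta to that link. In the methoxycarbonyl member, C2 carries the ester group through its carbonyl carbon. Each product is an open chain with the methylene carbon C1 at one end and the thiocarbonyl carbon C2 at the other, and C2 still carries the varied group and S4.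

For either member a barrier is the height above the reactant at its lowest located minimum; the numbers compared are barriers at B3LYP-D3(BJ)/def2-SVP in the gas phase; one set of geometries, from B3LYP-D3(BJ)/def2-SVP, serves both kinds of energy, and the harmonic frequencies come from there too; gaps of 1.0 kcal/mol or less are left uncalled; 298.15 K and 1 atm, ideal gas, are the conditions of the free energies. In electronic energy the calculation gives 26.6 kcal/mol for the 3-nitrophenyl member and 28.5 kcal/mol for the methoxycarbonyl member: the 3-nitrophenyl member has the lower one, by 1.9 kcal/mol. The 3-nitrophenyl member comes to a barrier of 25.0 kcal/mol in free energy, the methoxycarbonyl member to one of 26.8 kcal/mol; between the two lies a gap of 1.8 kcal/mol, the 3-nitrophenyl member being the lower. With the change of the kind of energy the 3-nitrophenyl member's barrier moves by -1.6 kcal/mol and the methoxycarbonyl member's by -1.7 kcal/mol; with its sign, as the methoxycarbonyl member's barrier less the 3-nitrophenyl member's, the gap reads +1.9 kcal/mol and then +1.8 kcal/mol: a move of 0.1 kcal/mol. Over 263 counted pairs, made of 242 reactions of this class, 1.6 kcal/mol is the median size of a barrier's move and 0.2 kcal/mol that of a gap's; eight of ten gaps move by 0.7 kcal/mol or less; of the 160 pairs whose gap is called in electronic energy, the order is kept in free energy by 150, turned round by none and too close to call for 10; this pair is one of those counted. As for a further pair of this class, take the gap in electronic energy as the estimate of the gap in free energy, usually to within 0.7 kcal/mol; a barrier by itself moves by 1.6 kcal/mol in the median, at least twice as far as a gap (0.2 kcal/mol); how true the harmonic treatment is lies outside these numbers. This pair's own move of the gap, 0.1 kcal/mol, lies within the 0.7 kcal/mol of eight in ten; the pair's order holds: the 3-nitrophenyl member has the lower barrier in electronic energy and in free energy.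

How often such an estimate holds was counted on some computed cases of the class; for further cases it may hold less often.

With the geometries unchanged, a better level, ωB97M-V/def2-TZVP, gives electronic barriers of 33.7 kcal/mol for the 3-nitrophenyl member and 35.8 kcal/mol for the methoxycarbonyl member.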